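`CC(C)(C)[C@H:5]([CH:3]=[CH2:4])[N+:1](C)(C)[O-:6]>>CC(C)(C)/[CH:5]=[CH:3]/[CH2:4][O:6][N:1](C)C`

`CC(C)[C@H:5]([CH:3]=[CH2:4])[N+:1](C)(C)[O-:6]>>CC(C)/[CH:5]=[CH:3]/[CH2:4][O:6][N:1](C)C`

Each of the two reactions drawn here, read from left to right, is a [2,3]-Meisenheimer rearrangement of an allylic amine oxide.

The tert-butyl member and the isopropyl member share every atom that reacts. Each starting molecule is an amine oxide: N1 carries a formal positive charge, two methyl groups, C5, and O6, which carries a formal negative charge. C5 is a stereocentre bearing one hydrogen, and it also holds the vinyl group, with C3 attached to C5 and C4 as the methylene end. The reacting atoms run in the chain O6, N1, C5, C3, C4. In both reactions the new C4-O6 bond forms and the C5-N1 bond breaks. C3-C5 rises to a double bond, and C4-C3 drops to a single bond. The nitrogen-oxygen bond stays in place, and the two methyl groups on N1 are carried along untouched. The one change sits on C5, an atom that loses a bond: the tert-butyl member has a tert-butyl group there, with three methyl groups on its attached carbon, and the isopropyl member has an isopropyl group there, with two methyl groups and one hydrogen on its attached carbon. Each product is a neutral open chain: the dimethylamino nitrogen N1 is bonded to O6, O6 to C4, and C4 to C3, with the double bond between C3 and C5 drawn trans and the varied group on C5.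

A gap is called only where it is larger than 1.0 kcal/mol; the zero of both barriers is the reactant at its lowest located minimum; the kind of energy and the level stay the same throughout: electronic energy, at B3LYP-D3(BJ)/def2-SVP; one set of geometries, from the gas phase, serves both media.

For the tert-butyl member the barrier in the gas phase is 9.6 kcal/mol, for the isopropyl member it is 10.8 kcal/mol: the two lie 1.2 kcal/mol apart, and the tert-butyl member has the lower barrier.

The barriers in a conductor-like polarizable continuum model of toluene are 10.3 kcal/mol for the tert-butyl member and 12.4 kcal/mol for the isopropyl member; the gap is 2.1 kcal/mol, and the lower barrier is the tert-butyl member's.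

The change from the gas phase to the conductor-like model of toluene moves the tert-butyl member's barrier by +0.7 kcal/mol and the isopropyl member's by +1.6 kcal/mol; the isopropyl member's barrier less the tert-butyl member's makes a gap of +1.2 kcal/mol before the change and of +2.1 kcal/mol after, a move of 0.9 kcal/mol.

With 128 pairs of 81 reactions of this class counted, by size, the median move is 2.4 kcal/mol for a barrier and 0.5 kcal/mol for a gap, and eight gaps of ten move by 0.8 kcal/mol or less; of the 64 pairs with a called gap in the gas phase the order is the same in the conductor-like model of toluene for 60, the other way round for none and too close to call for 4; this pair is among those counted.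

For a further pair of this class, what the gap is in the gas phase serves as the estimate in the conductor-like model of toluene, and eight of ten stay within 0.8 kcal/mol of that; the barriers themselves move at least twice as far: 2.4 kcal/mol in the median against 0.5 kcal/mol; how true the continuum model is lies outside these numbers.

Here the gap moves by 0.9 kcal/mol, which is beyond the allowance of 0.8 kcal/mol; and the order stands: the lower barrier is the tert-butyl member's in the gas phase and in the conductor-like model of toluene.

How often such an estimate holds was counted on some computed cases of the class; for further cases it may hold less often.

Outside that comparison, on the same geometries, the more reliable ωB97M-V/def2-TZVP gives gas-phase barriers of 16.0 kcal/mol for the tert-butyl member and 20.1 kcal/mol for the isopropyl member.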